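`CCC(=O)[C@H:1]([CH:7]=[CH2:3])[O:9][C:6](OC)=[CH2:5]`

Let us start at the whiteboard with the bonds. C5-C3 forms and O9-C1 breaks. Around these two, the drawn structures show four further changes: C6-O9 rises to a double bond, C1-C7 rises to a double bond, C5-C6 drops to a single bond, and C7-C3 drops to a single bond.

We write the reactant as `CCC(=O)[C@H:1]([CH:7]=[CH2:3])[O:9][C:6](OC)=[CH2:5]`. C1 carries the propanoyl group, the vinyl group made of C7 and C3, and the oxygen O9. O9 leads on to C6, which bears a methoxy group and the methylene end C5. We write the product as `CCC(=O)/[CH:1]=[CH:7]/[CH2:3][CH2:5][C:6](OC)=[O:9]`. There C1 and C7 share a double bond next to the ketone, C3 and C5 are two neighbouring methylene groups, and C6 with O9 is the carbonyl of a methyl ester.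

We walk round the reacting atoms: C1, C7, C3, C5, C6, O9, and back to C1. At the saddle point these atoms form a ring of six, and the optimised structure has it as a boat, with the ketone carbonyl s-cis to the forming C1-C7 double bond.

Now we need energies, and we need to say how we count them. For everything on this board, the level is B3LYP-D3(BJ)/def2-SVP in the gas phase and the energies are given in electronic energy, unless something else is named; a barrier is counted from the reactant at its lowest located minimum. The saddle point and the minima on both sides were optimised there, and every other level we name is a single point on those structures.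

What is open, then? How high is the barrier at the geometry's own level? What does each of the other four levels give for this same saddle point? By how much does each differ from the geometry's own level, and in which direction?

We take the barriers one functional after another, and within each one basis set after another. In the calculation, keeping the structures of the saddle point and of the minima on both sides as B3LYP-D3(BJ)/def2-SVP gave them, the barrier in electronic energy above the reactant at its lowest located minimum in the gas phase is 18.5 kcal/mol at B3LYP-D3(BJ)/def2-SVP, 16.7 kcal/mol at B3LYP-D3(BJ)/6-31G(d), 17.8 kcal/mol at B3LYP-D3(BJ)/def2-TZVP, 22.3 kcal/mol at PBE0-D3(BJ)/def2-SVP and 21.7 kcal/mol at PBE0-D3(BJ)/def2-TZVP.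

The reaction energies get their own corner of the board. At the geometry's own level we write down a reaction energy in electronic energy between the separate, relaxed molecules of the two sides at B3LYP-D3(BJ)/def2-SVP in the gas phase that comes to -38.9 kcal/mol. Next to it stands a reaction energy in electronic energy between the separate, relaxed molecules of the two sides at B3LYP-D3(BJ)/6-31G(d)//B3LYP-D3(BJ)/def2-SVP in the gas phase that comes to -40.7 kcal/mol. Below that comes a reaction energy in electronic energy between the separate, relaxed molecules of the two sides at B3LYP-D3(BJ)/def2-TZVP//B3LYP-D3(BJ)/def2-SVP in the gas phase that comes to -38.9 kcal/mol. With the second functional we have a reaction energy in electronic energy between the separate, relaxed molecules of the two sides at PBE0-D3(BJ)/def2-SVP//B3LYP-D3(BJ)/def2-SVP in the gas phase that comes to -40.4 kcal/mol. The fifth entry is a reaction energy in electronic energy between the separate, relaxed molecules of the two sides at PBE0-D3(BJ)/def2-TZVP//B3LYP-D3(BJ)/def2-SVP in the gas phase that comes to -40.0 kcal/mol.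

Now the shifts of the barrier against the geometry's own level, in the same order of levels. In electronic energy in the gas phase, the change from B3LYP-D3(BJ)/def2-SVP to B3LYP-D3(BJ)/6-31G(d)//B3LYP-D3(BJ)/def2-SVP lowers the barrier, counted from the reactant at its lowest located minimum, by 1.8 kcal/mol. In electronic energy in the gas phase, the change from B3LYP-D3(BJ)/def2-SVP to B3LYP-D3(BJ)/def2-TZVP//B3LYP-D3(BJ)/def2-SVP moves the barrier, counted from the reactant at its lowest located minimum, by 0.7 kcal/mol, which counts as about the same. In electronic energy in the gas phase, the change from B3LYP-D3(BJ)/def2-SVP to PBE0-D3(BJ)/def2-SVP//B3LYP-D3(BJ)/def2-SVP raises the barrier, counted from the reactant at its lowest located minimum, by 3.8 kcal/mol. In electronic energy in the gas phase, the change from B3LYP-D3(BJ)/def2-SVP to PBE0-D3(BJ)/def2-TZVP//B3LYP-D3(BJ)/def2-SVP raises the barrier, counted from the reactant at its lowest located minimum, by 3.2 kcal/mol.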